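I read the drawing: `c1ccc(-c2cc[c:9]([N+:2]#[C-:6])cc2)cc1>>c1ccc(-c2cc[c:9]([C:6]#[N:2])cc2)cc1`. C9 is a ring carbon of the biphenyl. The isocyano group sits on C9 through N2, and C6 is its free end. N2 carries a formal plus charge and C6 a formal minus. The other phenyl group sits para to C9. On the right, C6 is bound to C9 and N2 is terminal. One bond forms and one breaks: C9-C6 forms, C9-N2 breaks.

As drawn, from left to right, this step is a rearrangement of an isocyanide to a nitrile.

Now the forecast from the structures. The forecaster pictured the isocyano unit pivoting as a single piece through a triangle of C9, N2 and C6. The forecaster reasoned that the nitrile should lie strongly below the isocyanide, since it has a conventional triple bond and no formal charge separation. The forecaster expected the barrier to come from the triangular transition state and from partial loss of triple-bond character. It reasoned that the aryl group should ease the migration by delocalization into the ring. The forecaster judged the remote phenyl ring too far off to shift the numbers. It concluded with one figure for the barrier and one for the reaction energy.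

I need a convention before I quote anything: energies are given in electronic energy at ωB97M-V/def2-TZVP//B3LYP-D3(BJ)/def2-SVP in the gas phase, unless something else is named, and a barrier is counted from the reactant at its lowest located minimum.

I begin with the bare saddle point. The calculation finds a 37.2 kcal/mol barrier in electronic energy above the reactant at its lowest located minimum at ωB97M-V/def2-TZVP//B3LYP-D3(BJ)/def2-SVP in the gas phase. The blind forecast of 37.0 kcal/mol for the barrier in electronic energy above the reactant at its lowest located minimum at ωB97M-V/def2-TZVP//B3LYP-D3(BJ)/def2-SVP in the gas phase lies 0.2 kcal/mol under the calculated value and counts as a hit.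

That is one number for the barrier, and I go on to the others. Zero-point motion comes in next. I write down a 35.5 kcal/mol barrier in electronic energy with zero-point energy above the reactant at its lowest located minimum at ωB97M-V/def2-TZVP//B3LYP-D3(BJ)/def2-SVP in the gas phase.

The enthalpy of activation is the heat content of the saddle point minus that of the reactant, with zero-point and thermal terms included. I note a 35.4 kcal/mol barrier in enthalpy above the reactant at its lowest located minimum at ωB97M-V/def2-TZVP//B3LYP-D3(BJ)/def2-SVP in the gas phase.

Now free energy, with every mode treated as harmonic. The value is a 35.3 kcal/mol barrier in free energy (harmonic, 1 atm) above the reactant at its lowest located minimum at ωB97M-V/def2-TZVP//B3LYP-D3(BJ)/def2-SVP in the gas phase. Then the low modes get their own treatment. I take a 35.3 kcal/mol barrier in free energy (low modes after Grimme, 1 atm) above the reactant at its lowest located minimum at ωB97M-V/def2-TZVP//B3LYP-D3(BJ)/def2-SVP in the gas phase.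

The standard state comes next, in both treatments. I record a 35.3 kcal/mol barrier in free energy (harmonic, 1 M) above the reactant at its lowest located minimum at ωB97M-V/def2-TZVP//B3LYP-D3(BJ)/def2-SVP in the gas phase. Its partner is a 35.3 kcal/mol barrier in free energy (low modes after Grimme, 1 M) above the reactant at its lowest located minimum at ωB97M-V/def2-TZVP//B3LYP-D3(BJ)/def2-SVP in the gas phase.

Where does the count start? The path has a minimum of its own at the reactant end. From there I have a 37.2 kcal/mol barrier in electronic energy above the minimum at the reactant end of the path at ωB97M-V/def2-TZVP//B3LYP-D3(BJ)/def2-SVP in the gas phase.

Now I follow the step to where it leads. The two sides end at a reaction energy of -19.8 kcal/mol in electronic energy between the separate, relaxed molecules of the two sides at ωB97M-V/def2-TZVP//B3LYP-D3(BJ)/def2-SVP in the gas phase. The blind forecast of -21.0 kcal/mol for the reaction energy in electronic energy between the separate, relaxed molecules of the two sides at ωB97M-V/def2-TZVP//B3LYP-D3(BJ)/def2-SVP in the gas phase lies 1.2 kcal/mol under the calculated value and counts as a hit.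

The two ends of the path make a second pair to compare. I settle on a reaction energy of -19.9 kcal/mol in electronic energy between the minima at the two ends of the path at ωB97M-V/def2-TZVP//B3LYP-D3(BJ)/def2-SVP in the gas phase. That pair has one value still to note. It comes to a reaction energy of -19.4 kcal/mol in electronic energy between the minima at the two ends of the path at B3LYP-D3(BJ)/def2-SVP in the gas phase.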